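Here is the step as drawn: `C[N-:6][N+:3]#[C:5]c1ccc(F)cc1.C[N:7]=[CH2:9]>>C[N:6]1[N:3]=[C:5](c2ccc(F)cc2)[N:7](C)[CH2:9]1`. Look first at what sits on the reacting atoms. C5 carries a fluorophenyl ring, N6 carries a methyl group and the formal negative charge, and N3, between them, carries the formal positive charge. Partner A is `C[N-:6][N+:3]#[C:5]c1ccc(F)cc1`, which bears N3, C5 and N6, and partner B is `[CH2:9]=[N:7]C`, which bears N7 and C9. On partner B, N7 carries a methyl group and C9 is a bare methylene end. As drawn, from left to right, this step is a 1,3-dipolar cycloaddition of a nitrile imine to an imine.

Two bonds form, C5-N7 and N6-C9. The product is a five-membered ring. As drawn, N7-C9 drops to a single bond and C5-N3 goes from a triple to a double bond. That leaves plain questions: how close do the new bond partners get at the transition state, which pair of orbitals lies closest, what does it cost to bend each partner, and how high is the climb?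

Take the distances. The optimised saddle point has 2.17 Å for C5-N7 and 2.42 Å for N6-C9 at the transition state. In the finished ring the same two bonds measure a C5-N7 distance of 1.42 Å at the product end of the path and an N6-C9 distance of 1.46 Å. By bond order is meant the Wiberg bond order in the IAO basis, by charge the IAO charge, at B3LYP-D3(BJ)/def2-SVP. How far has each new bond come? C5-N7 has made 24% of its change in bond order at the transition state, and N6-C9 has made 19% of its change in bond order. On average the two forming bonds stand at 21% of their change in bond order, and the transition state is early. The bonds carried over from the partners show C5-N3 with a bond order of 2.02 at the transition state, N7-C9 with a bond order of 1.77 and N6-N3 with a bond order of 1.40. The saddle point has a single imaginary frequency of 274i cm-1, and the path runs in one stage.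

Now the orbitals. The gap from the HOMO of partner A to the LUMO of partner B at B3LYP-D3(BJ)/def2-SVP, 5.7 eV, is larger than the gap from the HOMO of partner B to the LUMO of partner A at B3LYP-D3(BJ)/def2-SVP, 5.4 eV.

Next comes the price of the step. Energies are given in electronic energy at ωB97M-V/def2-TZVP//B3LYP-D3(BJ)/def2-SVP in the gas phase, unless something else is named, and a barrier is counted from the complex of the two partners. Bending each partner into shape has its cost: the electronic distortion energy of partner B at B3LYP-D3(BJ)/def2-SVP in the gas phase, 1.7 kcal/mol, is smaller than that of partner A, 13.0 kcal/mol. Bringing the bent partners into contact gives an electronic interaction energy of -14.8 kcal/mol between the two distorted partners at the transition state at B3LYP-D3(BJ)/def2-SVP in the gas phase. How high is the climb? The calculation gives a barrier in electronic energy above the complex of the two partners at ωB97M-V/def2-TZVP//B3LYP-D3(BJ)/def2-SVP in the gas phase that comes to 10.3 kcal/mol. And where does the step end? The path finishes with a reaction energy in electronic energy between the minima at the two ends of the path at ωB97M-V/def2-TZVP//B3LYP-D3(BJ)/def2-SVP in the gas phase that comes to -60.5 kcal/mol.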